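`C=C/C=C/[c:7]1o[cH:4][cH:9][cH:5]1.CO/[CH:3]=[CH:2]/C#N`

Start with the ring of six reacting atoms at the saddle point, which you can read off the labels as C7, C5, C9, C4, C3 and C2 in the step `C=C/C=C/[c:7]1o[cH:4][cH:9][cH:5]1.CO/[CH:3]=[CH:2]/C#N>>C=C/C=C/[C@:7]12O[C@H:4]([CH:9]=[CH:5]1)[C@H:3](OC)[C@H:2]2C#N`.

The step drawn here, read from left to right, is a Diels-Alder reaction.

What do you see in the structures? On the left you have a five-membered ring with one oxygen, and C7 and C4 are the two carbons bonded to that oxygen. C7 also carries the open chain with its two carbon-carbon double bonds. The partner is a short alkene: C3 bears the methoxy group and C2 bears the cyano group. Which bonds must form? Two of them, C7-C2 and C4-C3. And the rest of the ring? C5-C9 rises to a double bond, C7-C5 drops to a single bond, and so do C9-C4 and C2-C3. The oxygen stays bonded to both C7 and C4, and in the product it bridges the new six-membered ring. The shape of the saddle point is exo, with the cyano group as the reference group.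

Where were these structures found? The saddle point and the minima on both sides were optimised at B3LYP-D3(BJ)/def2-SVP. The other two levels, M06-2X/def2-TZVP and PBE0-D3(BJ)/def2-TZVP, are single points on those geometries. That leaves questions open for you. How far does the barrier differ from level to level, and in which direction? And what happens to the reaction energy?

One note before the numbers: the level is B3LYP-D3(BJ)/def2-SVP in the gas phase, the energies are given in electronic energy and a barrier is counted from the separated molecules, unless something else is named.

Take the shifts one level at a time. What does the first single point do to the barrier? From B3LYP-D3(BJ)/def2-SVP to M06-2X/def2-TZVP//B3LYP-D3(BJ)/def2-SVP the barrier, counted from the separated molecules, rises by 4.4 kcal/mol; both barriers are in electronic energy in the gas phase. And the second single point? From B3LYP-D3(BJ)/def2-SVP to PBE0-D3(BJ)/def2-TZVP//B3LYP-D3(BJ)/def2-SVP the barrier, counted from the separated molecules, moves by 0.9 kcal/mol: the two values count as about the same; both barriers are in electronic energy in the gas phase.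

How high is the barrier itself? On the geometries optimised at B3LYP-D3(BJ)/def2-SVP, the saddle point's and those of the minima on both sides, the barrier in electronic energy above the separated molecules in the gas phase comes to 21.8 kcal/mol at B3LYP-D3(BJ)/def2-SVP, 26.2 kcal/mol at M06-2X/def2-TZVP and 20.9 kcal/mol at PBE0-D3(BJ)/def2-TZVP.

Now leave the saddle point and turn to the two ends of the step. How do the product and the separated reactants stand against each other? The step carries a 5.2 kcal/mol reaction energy in electronic energy between the separate, relaxed molecules of the two sides at B3LYP-D3(BJ)/def2-SVP in the gas phase. Beside it stands a 1.7 kcal/mol reaction energy in electronic energy between the separate, relaxed molecules of the two sides at M06-2X/def2-TZVP//B3LYP-D3(BJ)/def2-SVP in the gas phase. The third value is a -0.6 kcal/mol reaction energy in electronic energy between the separate, relaxed molecules of the two sides at PBE0-D3(BJ)/def2-TZVP//B3LYP-D3(BJ)/def2-SVP in the gas phase. Outside that comparison, for steps of this kind the more reliable ωB97M-V/def2-TZVP puts the reaction energy about 3 kcal/mol lower than M06-2X/def2-TZVP does, which would make it about -1 kcal/mol for this step. In electronic energy the step then lies too near zero to be called uphill or downhill.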